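The groups on and next to the reacting atoms can be read straight off the drawing: `[CH2:1]=[N+:9]=[N-:4].CS(=O)(=O)[C:7](C)=[CH2:3]>>CS(=O)(=O)[C@:7]1(C)[CH2:1][N:9]=[N:4][CH2:3]1`. As drawn, from left to right, this step is a 1,3-dipolar cycloaddition of a diazo compound to an alkene.

The diazo compound here is diazomethane. C1 carries two hydrogens and is joined to N9, which has the formal positive charge; N4, at the end of the chain, has the formal negative charge and bears no substituent. The two ends of the alkene are drawn quite differently from each other. C3 is a bare methylene end with two hydrogens. C7 carries no hydrogen: it holds a methyl group and a methylsulfonyl group, whose sulfur is attached straight to C7 and has two oxygens and a methyl group of its own.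

Now for which end meets which. The C1-C7 bond forms between the diazo carbon and the substituted alkene carbon. The N4-C3 bond forms between the end nitrogen and the methylene end of the alkene. The C1-N9 bond drops to a single bond, and the C7-C3 bond drops to a single bond. N9 and N4 are drawn with a double bond between them on both sides of the arrow. The methyl group and the methylsulfonyl group take no part in these changes and remain on C7.

What is new in the product is a five-membered ring holding both nitrogens, with the formal charges gone. C7 now bears its methyl group, its methylsulfonyl group, C1 and C3, and C1 and C3 are each a ring methylene group joined to a nitrogen.

Counted from the separated molecules: electronic energies, gas phase, geometries from B3LYP-D3(BJ)/def2-SVP throughout. At B3LYP-D3(BJ)/def2-SVP this step's barrier is 5.2 kcal/mol, at B3LYP-D3(BJ)/def2-TZVP 9.9 kcal/mol: a move by +4.7 kcal/mol. Among the 633 steps of its class computed alike the median move is +2.9 kcal/mol; between +2.1 kcal/mol and +4.3 kcal/mol lie eight of ten: this step lies over the upper end of that span. What to allow for on a next step of this class computed alike: 1.4 kcal/mol around the barrier at B3LYP-D3(BJ)/def2-SVP with the class's median added, as in eight of ten or more of these steps. Held against this step: the sum, 8.1 kcal/mol, lies 1.8 kcal/mol from the barrier at B3LYP-D3(BJ)/def2-TZVP, 9.9 kcal/mol: outside the allowance.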